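`CS/[CH:8]=[CH:7]/[CH:1]=[CH2:3].c1coc(C[CH:4]=[O:9])n1`

A methylthio group sits on C8, at one end of the four-carbon chain of `CS/[CH:8]=[CH:7]/[CH:1]=[CH2:3]`, and C3 at the other end is a bare methylene end. In `c1coc(C[CH:4]=[O:9])n1`, C4 and O9 make up an aldehyde group, and next to C4 a methylene link leads to an oxazole ring. The whole step is `CS/[CH:8]=[CH:7]/[CH:1]=[CH2:3].c1coc(C[CH:4]=[O:9])n1>>CS[C@H:8]1[CH:7]=[CH:1][CH2:3][O:9][C@@H:4]1Cc1ncco1`. The step drawn here, read from left to right, is a hetero-Diels-Alder reaction of a diene with a heterodienophile.

Which bonds change? Two bonds form, C8-C4 and C3-O9, and they close a six-membered ring with one oxygen in it. C4-O9 drops to a single bond. C8-C7 and C1-C3 each drop to a single bond, and C7-C1 rises to a double bond. At the transition state the reacting atoms form a ring of six atoms, and its shape is exo.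

How high is the barrier of this saddle point, and how many numbers can stand for it? Here the level is ωB97M-V/def2-TZVP//B3LYP-D3(BJ)/def2-SVP in the gas phase, energies are told in electronic energy and a barrier is measured from the separated molecules, save where something else is named. On that footing the calculation has a 22.7 kcal/mol barrier above the separated molecules, in electronic energy at ωB97M-V/def2-TZVP//B3LYP-D3(BJ)/def2-SVP in the gas phase.

What becomes of that number as the kind of energy changes? With the zero-point term included, the step shows a 25.5 kcal/mol barrier above the separated molecules, in electronic energy with zero-point energy at ωB97M-V/def2-TZVP//B3LYP-D3(BJ)/def2-SVP in the gas phase. The enthalpy of activation is the difference in enthalpy between the saddle point and the separated molecules, with the zero-point and thermal terms added to the electronic energy. For this step the computed value is a 24.2 kcal/mol barrier above the separated molecules, in enthalpy at ωB97M-V/def2-TZVP//B3LYP-D3(BJ)/def2-SVP in the gas phase. Free energy comes next, with a 40.2 kcal/mol barrier above the separated molecules, in free energy (harmonic, 1 atm) at ωB97M-V/def2-TZVP//B3LYP-D3(BJ)/def2-SVP in the gas phase. Treating the low modes after Grimme brings a 40.6 kcal/mol barrier above the separated molecules, in free energy (low modes after Grimme, 1 atm) at ωB97M-V/def2-TZVP//B3LYP-D3(BJ)/def2-SVP in the gas phase. At the other standard state, the two treatments stand at a 38.3 kcal/mol barrier above the separated molecules, in free energy (harmonic, 1 M) at ωB97M-V/def2-TZVP//B3LYP-D3(BJ)/def2-SVP in the gas phase and a 38.7 kcal/mol barrier above the separated molecules, in free energy (low modes after Grimme, 1 M) at ωB97M-V/def2-TZVP//B3LYP-D3(BJ)/def2-SVP in the gas phase.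

What do other levels make of the same geometries? The barrier in electronic energy above the separated molecules in the gas phase, always with the saddle point and the minima on both sides as optimised at B3LYP-D3(BJ)/def2-SVP, comes to 15.8 kcal/mol at B3LYP-D3(BJ)/def2-SVP, 21.6 kcal/mol at B3LYP-D3(BJ)/def2-TZVP, 18.7 kcal/mol at PBE0-D3(BJ)/def2-TZVP and 22.7 kcal/mol at ωB97M-V/def2-TZVP. Against the level of the geometry itself, going from B3LYP-D3(BJ)/def2-SVP to B3LYP-D3(BJ)/def2-TZVP//B3LYP-D3(BJ)/def2-SVP, in electronic energy in the gas phase, raises the barrier, counted from the separated molecules, by 5.8 kcal/mol. Likewise, going from B3LYP-D3(BJ)/def2-SVP to PBE0-D3(BJ)/def2-TZVP//B3LYP-D3(BJ)/def2-SVP, in electronic energy in the gas phase, raises the barrier, counted from the separated molecules, by 2.9 kcal/mol.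

Does a continuum solvent move the barrier, and by how much? At B3LYP-D3(BJ)/def2-SVP, in electronic energy, a conductor-like polarizable continuum model of acetonitrile in place of the gas phase raises the barrier, counted from the separated molecules, by 4.9 kcal/mol, and at B3LYP-D3(BJ)/def2-SVP, in electronic energy, the SMD (solvation model based on density) continuum model of acetonitrile in place of the gas phase raises the barrier, counted from the separated molecules, by 4.8 kcal/mol. At B3LYP-D3(BJ)/def2-SVP, in electronic energy, a conductor-like polarizable continuum model of toluene in place of the gas phase raises the barrier, counted from the separated molecules, by 2.7 kcal/mol, and at B3LYP-D3(BJ)/def2-SVP, in electronic energy, the SMD (solvation model based on density) continuum model of toluene in place of the gas phase raises the barrier, counted from the separated molecules, by 2.2 kcal/mol.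

Where does the step lead? The path ends on a -19.1 kcal/mol reaction energy between the minima at the two ends of the path, in electronic energy at B3LYP-D3(BJ)/def2-SVP in the gas phase. The same minima give a -23.0 kcal/mol reaction energy between the minima at the two ends of the path, in electronic energy at ωB97M-V/def2-TZVP//B3LYP-D3(BJ)/def2-SVP in the gas phase.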